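`C1[CH2:6][N:2]([C:1]([c:5]2[cH:3]c(n(n2)-c2ccc(Cl)cc2)-c2ccc(Cl)cc2)=[O:4])[CH2:7]CN1`

The part that moves is the bond C1-N2, which ties a carbonyl group to a nitrogen of a piperazine ring. The whole molecule is this one: `C1[CH2:6][N:2]([C:1]([c:5]2[cH:3]c(n(n2)-c2ccc(Cl)cc2)-c2ccc(Cl)cc2)=[O:4])[CH2:7]CN1` The motion is a turn around the bond from carbon to nitrogen in a tertiary amide. The carbonyl carbon C1 carries O4 and, on its remaining side, C5, a member of a pyrazole ring. Within that ring, C5 has as neighbours the ring carbon C3 and a ring nitrogen. The pyrazole also bears two chlorophenyl groups, one on a ring nitrogen and one on a ring carbon, and both lie remote from the amide. OrbMol v2 (a neural network potential) yielded coordinates and energies. Nitrogen N2 holds three carbons: C1 and the ring methylene carbons C6 and C7. The piperazine ring closes through a second nitrogen, which carries a hydrogen and takes no direct part in the turn. The drawing makes C7 and C6 equivalent: the two ends differ only in how the rest is folded.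

The drawing leaves several questions open. Which ring carbon faces O4 at each end of the path? What shape does N2 take on the way, and what happens to the bond that turns? Does the pyrazole ring stay still while the amide group turns?

C7 and C6 trade places: C7 is on the side of O4 in the first minimum, C6 in the second minimum. The torsion O4-C1-N2-C6 is about 160° in the first minimum, 64° at the transition state and about 0° in the second minimum; in the first minimum the dihedral angle O4-C1-N2-C7 is about 0°, at the saddle point -65°, in the second minimum about -160°. At the saddle point both groups on N2 lean toward O4, one on each face of the carbonyl plane. The sum of the three bond angles at N2 reads about 340° at the saddle, against 358° in the first minimum and 358° in the second minimum. C1-N2 is 1.36 Å in the first minimum, 1.42 Å in the transition state and 1.36 Å in the second minimum. C1-O4 is 1.22 Å in the first minimum, 1.21 Å in the transition structure and 1.22 Å in the second minimum. On the other side of the carbonyl carbon, the link to the pyrazole ring takes part as well. A turn about C1-C5 comes with the motion. The departure from flat about C1-C5 is about 25° in the first minimum, about 0° in the transition structure and about 30° in the second minimum. C1-C5 is 1.50 Å in the first minimum, 1.48 Å in the transition structure and 1.50 Å in the second minimum.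

What does the passage cost, and do the ends differ in energy? The potential was built to copy ωB97M-V/def2-TZVPD. The energies below belong to the isolated molecule. Gas-phase electronic energy is meant, counted from the starting minimum. The passage from one minimum to the other crosses a barrier of 16.8 kcal/mol. The path started from a single starting conformer. The end lies at 0.2 kcal/mol against the start, which counts as level. Just one of the two ways over the top was calculated.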